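`C[N:7]([NH2:8])[N:2](N)[CH:6]=O>>C/[N:7]=[N:2]/N.O=[CH:6][NH2:8]`

Read off the drawing, N8-C6 forms, while N2-C6 and N7-N8 break. The starting material is a chain of four nitrogen atoms carrying a methyl group and a formyl group, with two amino groups as its ends. It comes apart into formamide and a methyl-substituted chain of three nitrogens with a nitrogen-nitrogen double bond. The reacting atoms form a ring of four atoms at the transition state. For the formamide and its three-nitrogen partner, the product end of the path is one complex in which the product molecules lie side by side.

The Wiberg bond orders (IAO basis, at B3LYP-D3(BJ)/def2-SVP) of the bonds that change, each at the reactant end of the path, at the transition state and at the product end: N8-C6 0.01, 0.66, 1.25; N2-C6 1.18, 0.58, 0.00; N7-N8 1.02, 0.58, 0.00; N2-N7 0.98, 1.29, 1.81. A synchronicity of 1 would mean that the bonds that form or break (N8-C6, N2-C6 and N7-N8) have all gone through the same share of their change in bond order at the transition state; it is 0.94, and the bonds that only change their order are not counted in it.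

In e, and once more in the order reactant end of the path, transition state, product end, the labelled atoms bear these IAO charges, at B3LYP-D3(BJ)/def2-SVP: C6 0.30, 0.32, 0.32; N2 -0.02, -0.15, -0.05; N7 -0.09, -0.05, -0.19; N8 -0.46, -0.43, -0.48. N2 is the inner nitrogen that carries the formyl group and one of the amino groups, and its neighbour along the chain is the nitrogen bearing the methyl group. For this atom the calculation finds that N2 is more negative at the transition state than at either end of the path: by 0.13 e than at the reactant end, by 0.10 e than at the product end. Two of the changing bonds end at N2, the one to the formyl carbon and the one to the neighbouring nitrogen. The Wiberg orders of an atom's own changing bonds, summed at the reactant end of the path, then at the transition state, then at the product end: N2 (N2-C6 and N2-N7): 2.16, 1.87, 1.81, with a value at the transition state that is neither its lowest nor its highest by as much as 0.10. Lowest at the transition state, by 0.10 or more against both ends, in 95, neither lowest nor highest by that much in 5, highest in 0: that is how the sum of the orders of an atom's changing bonds stands in every 100 labelled atoms, in the steps computed for this set as this one was, that have two or more such bonds and are more negative at the transition state than at either end of the path; N2 is among the 5 in which it is neither.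

The amino group N8 leaves its nitrogen and ends on the formyl carbon C6, all within one four-atom ring. For this passage the computed path shows a 61.1 kcal/mol barrier in electronic energy above the minimum at the reactant end of the path at ωB97M-V/def2-TZVP//B3LYP-D3(BJ)/def2-SVP in the gas phase.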